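Student: In `C[C@H:1]1[C:7](=O)[CH:3]=[C:6]1c1ncco1>>C/[CH:1]=[C:6](\c1ncco1)[CH:3]=[C:7]=O`, which bonds have to be made and broken?

Tutor: C7-C1 breaks, C7-C3 rises to a double bond, C6-C1 rises to a double bond, and C3-C6 drops to a single bond. As drawn, from left to right, this step is an electrocyclic ring opening of a cyclobutenone to a vinylketene.

Take the two molecules one at a time. On the left stands a four-membered carbon ring built from C1, C7, C3 and C6. C7 is the carbonyl carbon of that ring. C3 carries one hydrogen and is joined to C6 by the ring's double bond. C6 bears an oxazole ring, attached through the oxazole carbon that lies between nitrogen and oxygen. C1 bears one hydrogen and a methyl group, and it is a stereocentre, drawn with one defined configuration.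

On the right stands an open chain that runs from the methyl group through C1, C6 and C3 to C7 and ends at the oxygen. C7 has double bonds to C3 and to that oxygen, which makes up the ketene unit. C1 is now an alkene carbon and its stereocentre is gone. Across C6-C1, the methyl group on C1 and the oxazole ring on C6 stand on the same side as drawn.

All energies are electronic energies in the gas phase; both levels are run on one set of geometries, from B3LYP-D3(BJ)/def2-SVP; each reaction energy is taken between the reactant and the product, each at its lowest located minimum. For this step the calculation gives a reaction energy of -2.3 kcal/mol at B3LYP-D3(BJ)/def2-SVP and of 0.6 kcal/mol at ωB97M-V/def2-TZVP: the reaction energy shifts by +2.9 kcal/mol; so the reaction energy changes sign with the level. Over 919 counted steps of this class, the median shift is +2.6 kcal/mol and eight of ten fall between +1.2 kcal/mol and +4.1 kcal/mol; this step, one of those counted, lies inside that span. Given a further step of the class, the reaction energy at ωB97M-V/def2-TZVP is estimated as the one at B3LYP-D3(BJ)/def2-SVP plus 2.6 kcal/mol, usually to within 1.5 kcal/mol, that span's farthest reach from its median; such a margin covers the move from one level to the other and says nothing of the error left at the second. On this step: -2.3 kcal/mol plus 2.6 kcal/mol gives 0.3 kcal/mol; the calculation at ωB97M-V/def2-TZVP has 0.6 kcal/mol; the difference, 0.3 kcal/mol, is inside the margin.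

How often such an estimate holds was counted on some computed cases of the class; for further cases it may hold less often.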